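A: The forecaster saw the two drawn structures, the list of bonds that change, the level and the medium. It saw no number of the calculation. The reactant is `CCC(O)NC(C)C(=O)O` and the product is `CCC(O)(O)C(C)NC=O`.

B: What do the drawings alone say?

A: With labels the step is `CC(N[CH:4]([OH:1])[CH2:3]C)[C:2](O)=[O:5]>>CC(N[CH:4]=[O:1])[C:2](O)([OH:5])[CH2:3]C`. C4 bears the hydroxyl group through O1, and the ethyl group through C3. C2 is the carboxyl carbon, and O5 is its doubly bonded oxygen. Between the two drawings C4-C3 breaks and C3-C2 forms. O1-H1 breaks and O5-H1 forms. C4-O1 rises to a double bond, and C2-O5 drops to a single bond. The six reacting atoms form a ring at the transition state.

B: How did the forecaster reason toward a barrier?

A: The forecaster judged the ethyl carbon to be a poor leaving group and a poor nucleophile. It reasoned that pushing an alkyl carbon between two carbons without help from any charge would be costly. It expected the bridging hydrogen in the same ring to add to the cost. A high barrier was what it expected.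

B: And the look of the transition state?

A: The forecaster argued that the two parts of the molecule should pull in opposite directions. It thought that making the formamide would be favourable, while it thought that turning the acid into a diol carbon would cost carbonyl stabilisation. It expected the product to lie roughly level with the reactant or slightly below it. The forecaster concluded that the transition state should be central.

B: What of the proton?

A: The forecaster pictured H1 close to the middle between the two oxygens. It expected the bond to O1 to be somewhat stretched beyond a normal hydroxyl distance, and it expected the new bond to O5 to be just slightly longer than that.

B: Now the calculation. What is the geometry of the saddle point?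

A: The calculation gives 2.05 Å for C3-C2 and 1.63 Å for O5-H1 and 2.38 Å for C4-C3 and 1.03 Å for O1-H1 at the transition state.

B: Lengths are one measure. Is there another?

A: There is, with one definition to set down: by bond order is meant the Wiberg bond order in the IAO basis, by charge the IAO charge, at B3LYP-D3(BJ)/def2-SVP on the data set's geometries. For the carbon shift the calculation gives a C4-C3 bond order of 0.31 at the transition state and a C3-C2 bond order of 0.46. For the proton it gives an O1-H1 bond order of 0.66 and an O5-H1 bond order of 0.19.

B: How far has each bond changed, counted as a share?

A: On the two carbon-carbon bonds: C4-C3 has made 69% of its change in bond order, and C3-C2 has made 47% of its change in bond order. On the two bonds to hydrogen: O1-H1 has made 19% of its change in bond order, and O5-H1 has made 17% of its change in bond order.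

B: How do the proton bonds compare with each other and with the carbon bonds?

A: O1-H1 and O5-H1 are about equally far along at the transition state. Set against the breaking carbon bond, at the transition state, C4-C3 is further along than O1-H1. Set against the forming one, at the transition state, O5-H1 is less advanced than C3-C2. Over all four, the four forming and breaking bonds have made 38% of their change in bond order on average at the transition state.

B: Where does the charge sit?

A: The calculation puts -0.37 e on C3, 0.28 e on C4 and 0.45 e on C2.

B: Then the energies. What is the convention?

A: One convention covers them: unless something else is named, an energy here is an electronic energy at B3LYP-D3/TZVP in the gas phase, and a barrier is counted from the reactant as the data set optimised it on its own. The saddle point and the energies, at B3LYP-D3/TZVP, come from the RGD1 data set, which assigned the saddle point to this reaction with a trained classifier and reports no path followed from it at a DFT level; ours, on the data set's geometries, are the bond orders and charges, at B3LYP-D3(BJ)/def2-SVP.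

B: How high is the barrier?

A: The calculation gives a barrier in electronic energy at B3LYP-D3/TZVP in the gas phase (above the reactant as the data set optimised it on its own) that comes to 74.6 kcal/mol.

B: And the balance between the two sides?

A: It gives a reaction energy of -2.6 kcal/mol in electronic energy at B3LYP-D3/TZVP in the gas phase (between the molecules of the two sides, each as the data set optimised it on its own). For the way back it gives a reverse barrier of 77.2 kcal/mol in electronic energy at B3LYP-D3/TZVP in the gas phase (above the product as the data set optimised it on its own).

B: Item by item, then. The barrier?

A: On the barrier: the blind forecast of 45.0 kcal/mol for the barrier in electronic energy at B3LYP-D3/TZVP in the gas phase (above the reactant as the data set optimised it on its own) came out 29.6 kcal/mol too low.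

B: The position of the transition state?

A: On its position: the blind forecast that the transition state would be central does not hold: the transition state is early.

B: The new bond to hydrogen?

A: On O5-H1: the blind forecast of 1.26 Å for O5-H1 at the transition state came out 0.37 Å too short.

B: And the old one?

A: On O1-H1: the forecast of 1.18 Å for O1-H1 came out 0.15 Å too long, which counts as a hit.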